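Which groups sit on the reacting atoms? In `C[n:6]1[n:1][c:9](C2OCCO2)[o:3][c:5]1=O` a methyl group stands on N6, and C9 carries a dioxolane ring through that ring's acetal carbon, the carbon between its two oxygens. C5 bears an exocyclic carbonyl oxygen. N1 and O3 carry no substituent: each is bonded to ring atoms alone.

The reaction as drawn is `C[n:6]1[n:1][c:9](C2OCCO2)[o:3][c:5]1=O>>C[N-:6][N+:1]#[C:9]C1OCCO1.O=[C:5]=[O:3]`. As drawn, from left to right, this step is a loss of carbon dioxide from a 1,3,4-oxadiazol-2(3H)-one to a nitrile imine.

How are the atoms linked in the reactant? The five-membered ring runs N6, N1, C9, O3, C5 and back to N6. N1 lies between N6 and C9, O3 lies between C9 and C5, and C5 joins O3 to N6. None of the atoms of the dioxolane ring carries a label, and that ring is drawn alike on both sides of the arrow.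

Which bonds break? Two: C9-O3 and N6-C5. These two cuts divide the five-membered ring into two fragments, one holding O3 and C5, the other the chain of N6, N1 and C9.

What is new on each side of the cut? In `O=[C:5]=[O:3]`, C5-O3 rises to a double bond, and C5 now bears two doubly bonded oxygens, O3 and its former carbonyl oxygen. In `C[N-:6][N+:1]#[C:9]C1OCCO1`, C9-N1 is drawn as a triple bond, and C9 now bears only N1 and the dioxolane ring. N1 carries a formal positive charge, and N6, with its methyl group, a formal negative charge.

Both barriers are electronic energies in the gas phase, counted from the reactant at its lowest located minimum, on geometries from B3LYP-D3(BJ)/def2-SVP. From B3LYP/def2-SVP to B3LYP-D3(BJ)/def2-SVP this step's barrier goes from 55.1 kcal/mol to 54.5 kcal/mol: by -0.6 kcal/mol. Eight of ten of the 83 steps of its class computed alike show a move between -0.2 kcal/mol and +0.2 kcal/mol, with a median of +0.1 kcal/mol: this step lies under the lower end of that span. Between B3LYP/def2-SVP and B3LYP-D3(BJ)/def2-SVP the class's median move is small, +0.1 kcal/mol: on a next step of this class computed alike it is the allowance that counts: 0.3 kcal/mol around the barrier at B3LYP/def2-SVP with the median added, as in eight of ten or more of these steps. For this step the sum is 55.2 kcal/mol and the barrier at B3LYP-D3(BJ)/def2-SVP 54.5 kcal/mol: 0.7 kcal/mol apart, outside the allowance; without the median added the miss is 0.6 kcal/mol; this step is itself among the 83 steps counted.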